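Student: How close can someone come to this transition state from the drawings alone, and where does the calculation put it?

The forecaster could see the two structures, the list of bonds that change, and the method that was going to be applied. It could see no energy, no distance and no bond order. The starting molecule is `O=[CH:7][NH:9]C[C:8]#[CH:4]`, and the product is `O=[CH:7]/[CH:4]=[C:8]1/C[NH:9]1`. In the starting molecule the formyl carbon C7 is bonded to the nitrogen N9, and a methylene group links N9 to the alkyne carbon C8, whose partner C4 is the terminal carbon. In the product C7 is attached to C4, and N9, C8 and the methylene carbon make up a three-membered ring. Reading off the changes is then simple. C7-C4 forms. N9-C8 forms. C7-N9 breaks.

Now to the reasoning. The forecaster pictured the formyl carbon bridging N9 and C4 while the nitrogen leans toward C8. It reasoned that stretching the amide bond would give up the stabilisation that the nitrogen lone pair finds in the carbonyl group. It argued that the alkyne would have to bend at both carbons to take up its new partners. The forecaster thought that closing so small a ring would add to the cost, and that nothing in the arrangement would pay any of it back. From these three costs it concluded that the barrier should be high. The forecaster judged that the product would lie above the starting amide, and it inferred that the transition state should sit toward the product side. For the geometry it expected the new carbon-carbon contact to be pulled in from a nonbonded distance, and it expected the departing carbon-nitrogen distance to be slightly the longer of the two.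

That is all the drawings give, and the rest comes from the calculation. At the saddle point the reacting atoms C7, N9, C8 and C4 form a ring of four atoms. Take the new carbon-carbon bond as the opening question. The optimised structure has C7-C4 at 1.65 Å at the transition state, against C7-C4 at 1.46 Å at the product end of the path. On that distance, the blind forecast of 2.00 Å for C7-C4 at the transition state is 0.35 Å longer than the calculated value. Next comes the amide bond, which starts with C7-N9 at 1.36 Å at the reactant end of the path. The saddle point shows C7-N9 at 1.89 Å at the transition state. The forecast of 2.05 Å for C7-N9 is 0.16 Å longer than the calculated value. The ring-closing contact completes the geometry, with N9-C8 at 2.11 Å.

How far has each bond come? A convention is needed here: by bond order is meant the Wiberg bond order in the IAO basis, by charge the IAO charge, at B3LYP-D3(BJ)/def2-SVP. In that measure, C7-C4 stands at 64% of its change in bond order at the transition state, and C7-N9 stands at 59% of its change in bond order. For the ring closure, N9-C8 stands at 30% of its change in bond order. The calculation also reports that on average the three forming and breaking bonds stand at 51% of their change in bond order. As for where the saddle point lies along the path, the blind forecast that the transition state would be late does not hold: this is a central transition state.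

The height remains, and it needs a convention too: unless something else is named, an energy here is an electronic energy at ωB97M-V/def2-TZVP on geometries from B3LYP-D3(BJ)/def2-SVP in the gas phase, and a barrier is counted from the minimum at the reactant end of the path. The two ends of the path are separated by a reaction energy in electronic energy between the minima at the two ends of the path at ωB97M-V/def2-TZVP//B3LYP-D3(BJ)/def2-SVP in the gas phase that comes to 12.4 kcal/mol. The climb to the saddle point is a barrier in electronic energy above the minimum at the reactant end of the path at ωB97M-V/def2-TZVP//B3LYP-D3(BJ)/def2-SVP in the gas phase that comes to 86.3 kcal/mol. Set against this number, the blind forecast of 55.0 kcal/mol for the barrier in electronic energy above the minimum at the reactant end of the path at ωB97M-V/def2-TZVP//B3LYP-D3(BJ)/def2-SVP in the gas phase lies 31.3 kcal/mol under the calculated value.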